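A: Start from the ring as drawn, `C[C:2]1(C)[O:4][NH:9][CH2:6][CH2:1]1`. C2 carries two methyl groups and is bonded to O4 and to the methylene C1. O4 is bonded to N9, which bears one hydrogen, and N9 is bonded to the methylene C6. C6 is joined to C1, and that closes the five-membered ring.

B: And the products?

A: `[CH2:1]=[C:2](C)C` and `[CH2:6]=[NH+:9][O-:4]`. Two ring bonds go: C1-C6 breaks and C2-O4 breaks. What is left of the ring is a fragment of two carbons and a fragment of three atoms.

B: Then the remaining bonds have to be redrawn. Which ones?

A: C2-C1 rises to a double bond in the alkene that keeps both methyl groups. C6-N9 rises to a double bond in the other fragment, where N9 is drawn with a positive formal charge and O4 with a negative one.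

B: What do the reacting atoms look like at the saddle point?

A: There C1, C2, O4, N9 and C6 form a ring of five atoms.

B: Two single bonds are given up in the same step. How high is the climb, and what does the step cost from end to end?

A: A convention before any number: energies are given in electronic energy at B3LYP-D3(BJ)/def2-SVP in the gas phase, unless something else is named, and a barrier is counted from the minimum at the reactant end of the path. The saddle point and the minima on both sides were optimised at that level, and every other level is a single point on those geometries. For the climb the calculation gives a 42.4 kcal/mol barrier in electronic energy above the minimum at the reactant end of the path at B3LYP-D3(BJ)/def2-SVP in the gas phase. From end to end it gives a reaction energy of 25.3 kcal/mol in electronic energy between the minima at the two ends of the path at B3LYP-D3(BJ)/def2-SVP in the gas phase.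

B: Take the neighbouring level by name next. How does the number move?

A: The calculation gives a 43.2 kcal/mol barrier in electronic energy above the minimum at the reactant end of the path at B3LYP/def2-SVP//B3LYP-D3(BJ)/def2-SVP in the gas phase. Set against the geometry's own level, going from B3LYP-D3(BJ)/def2-SVP to B3LYP/def2-SVP//B3LYP-D3(BJ)/def2-SVP, in electronic energy in the gas phase, moves the barrier, counted from the minimum at the reactant end of the path, by 0.8 kcal/mol, which counts as about the same. The end-to-end value comes out as a reaction energy of 23.5 kcal/mol in electronic energy between the minima at the two ends of the path at B3LYP/def2-SVP//B3LYP-D3(BJ)/def2-SVP in the gas phase.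

B: Now the two levels with the other basis set. What do they say of the same climb?

A: The calculation gives a 51.5 kcal/mol barrier in electronic energy above the minimum at the reactant end of the path at M06-2X/def2-TZVP//B3LYP-D3(BJ)/def2-SVP in the gas phase, and going from B3LYP-D3(BJ)/def2-SVP to M06-2X/def2-TZVP//B3LYP-D3(BJ)/def2-SVP, in electronic energy in the gas phase, raises the barrier, counted from the minimum at the reactant end of the path, by 9.1 kcal/mol. Its end-to-end value is a reaction energy of 32.3 kcal/mol in electronic energy between the minima at the two ends of the path at M06-2X/def2-TZVP//B3LYP-D3(BJ)/def2-SVP in the gas phase.

B: And the remaining one?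

A: There the calculation gives a 51.8 kcal/mol barrier in electronic energy above the minimum at the reactant end of the path at ωB97M-V/def2-TZVP//B3LYP-D3(BJ)/def2-SVP in the gas phase. Between the two ends it gives a reaction energy of 32.8 kcal/mol in electronic energy between the minima at the two ends of the path at ωB97M-V/def2-TZVP//B3LYP-D3(BJ)/def2-SVP in the gas phase.

B: And its shift against the geometry's own level?

A: As the calculation has it, going from B3LYP-D3(BJ)/def2-SVP to ωB97M-V/def2-TZVP//B3LYP-D3(BJ)/def2-SVP, in electronic energy in the gas phase, raises the barrier, counted from the minimum at the reactant end of the path, by 9.4 kcal/mol.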